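`C[C-:8]=[N+:3]=[C:2](C)[CH:5](N)[CH2:1]C>>C/[C:8](=[N:3]/[C:2](C)=[CH:5]/N)[CH2:1]C` Among the atoms of the chain that runs from the anionic carbon over the cationic nitrogen to the neighbouring carbon, whose charge changes most toward the negative side on the way to the transition state? As drawn, the reactant is a chain with a formally negative carbon, a formally positive nitrogen doubly bonded on both sides, and a carbon bearing an amino group and an ethyl group. The ethyl group changes its place: C1-C8 forms and C1-C5 breaks. The product is drawn as an imine joined through nitrogen to an alkene carbon.

In e, and in the order reactant end of the path, transition state, product end, the labelled atoms bear these IAO charges, at B3LYP-D3(BJ)/def2-SVP: C8 -0.09, 0.03, 0.18; C1 -0.24, -0.32, -0.27; C5 0.00, -0.01, -0.08; C2 0.04, 0.04, 0.03; N3 -0.03, -0.16, -0.28. N3 is the nitrogen drawn with the positive formal charge, placed between C8 and C2, and the largest shift toward negative charge among the labelled atoms on the way to the transition state is N3's: 0.13 e. N3 is an end of neither C1-C5 nor C1-C8; it sits next to C8. C8 is the carbon drawn with the negative formal charge; it bears a methyl group and receives the ethyl group. In the calculation, on the way to the transition state C8 has become more positive by 0.12 e: the largest such shift among the labelled atoms. About half of the shift in charge on the labelled atoms is done by the transition state.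

Once more in the order reactant end of the path, transition state, product end, the bonds that change have these Wiberg orders (IAO basis, at B3LYP-D3(BJ)/def2-SVP): C1-C8 0.00, 0.34, 0.98; C1-C5 0.99, 0.49, 0.01; C2-C5 0.97, 1.21, 1.70; C2-N3 1.59, 1.40, 1.08. C1 is the methylene carbon of the ethyl group, and C5 is the carbon that holds the amino group. At the saddle point, of the bonds that form or break, C1-C5, which breaks, has come furthest at the transition state, 50% of its change in bond order, and C1-C8, which forms, least, 34%. In the mode that belongs to the single imaginary frequency of 591i cm-1 at the transition state, C1-C5 has the largest share of the stretching of the two forming and breaking bonds: 61%. For the passage of the ethyl group from C5 to C8 the calculation gives a barrier of 51.8 kcal/mol in electronic energy above the minimum at the reactant end of the path at ωB97M-V/def2-TZVP//B3LYP-D3(BJ)/def2-SVP in the gas phase.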